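You see what the forecaster saw, and nothing more: `N(c1cccc2c1S(=O)(CC(CCCC)(CCCC)[C@@H:3]([O:2][C:4](C)=[O:6])[C@@H:8]2c1ccc(cc1)F)=O)(C)C>>N(C)(c1cccc2c1S(=O)(=O)CC([CH:3]=[C:8]2c1ccc(F)cc1)(CCCC)CCCC)C.C[C:4](=[O:2])[OH:6]`. What came to mind at once? The forecaster thought that the carbonyl oxygen O6 would reach back and take H8 from C8 as C3-O2 broke, with no outside base.

As drawn, the step is a loss of acetic acid from an acetate.

How hard should that be? The forecaster argued that H8 should be relatively acidic on its doubly benzylic carbon. It expected the new double bond to be conjugated with both aryl rings, and it thought that both features would ease the step.

What pulls the other way? The forecaster judged that C3 would have no direct cation stabilisation as a secondary centre. It expected the nearby sulfone to withdraw electrons as well. It also expected the ring to have to twist, though it thought a seven-membered ring would be flexible enough. The forecaster concluded that the helping features should outweigh these.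

And where should H8 stand at the top of the barrier? The forecaster reasoned that O6 would be quite basic once the acetate had largely departed. It expected the acidic benzylic hydrogen to be readily given up. It pictured H8 at about equal distances from C8 and O6 at the transition state.

Keep all of that in mind, and now turn to the calculation.

Both geometries and energies are those of a neural network potential named OrbMol v2. The potential was built to copy ωB97M-V with def2-TZVPD. Electronic energies were corrected by a small network trained on related steps at the potential's target DFT level.

Gas-phase electronic energy is meant, measured from the starting minimum.

So what is the barrier? The calculation yields a barrier of 48.4 kcal/mol. One starting conformer underlies the barrier.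

The blind guess of 41.0 kcal/mol for the barrier was 7.4 kcal/mol too low.

And the overall balance of the step? You get a reaction energy of -2.1 kcal/mol from start to end of the path, the products lying together as one complex.

Now look inside the saddle point. Wiberg bond orders were taken from GFN2-xTB.

For the three bonds that form or break, the calculation returns a bond order of 0.42 for O6-H8 in the transition structure, a bond order of 0.42 for C3-O2 and a bond order of 0.37 for C8-H8.

Inside the acetate, the two carbon-oxygen bonds show a bond order of 1.42 for C4-O6 and a bond order of 1.44 for O2-C4.

Between the ring carbons you find a bond order of 1.28 for C8-C3.

What about the distances? Take the bond between the ring and the acetate oxygen, where the optimised structures have C3-O2 at 1.45 Å at the reactant end and a C3-O2 distance of 1.89 Å at the transition state.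

Now take the bond that H8 gives up, which shows C8-H8 of length 1.09 Å at the path's reactant end and a C8-H8 distance of 1.37 Å at the transition state.

The forecast of 1.32 Å for C8-H8 came out 0.05 Å too short.

Finally, what of the bond that H8 gains? Here you read an O6-H8 distance of 0.99 Å at the product end and an O6-H8 distance of 1.24 Å in the transition state.

The guess of 1.30 Å for O6-H8 turned out 0.06 Å too long. Zero-point energy is left out of the electronic energies, while a hydrogen moves in this step. The drawing leaves out a hydrogen bond from the former H8 to a sulfonyl oxygen, present at the end.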